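`C[C:9]#[CH:1].c1coc(O[BH:8]Oc2ccco2)c1`

Bonds to track: C9-B8, C1-H8 and B8-H8, all in this reaction: `C[C:9]#[CH:1].c1coc(O[BH:8]Oc2ccco2)c1>>C[C:9](=[CH2:1])[B:8](Oc1ccco1)Oc1ccco1`. C9-B8 and C1-H8 are the new bonds, and B8-H8 breaks. C9-C1 is drawn triple on the left and double on the right. Reading the left side: C1 is the terminal alkyne carbon with its own hydrogen, C9 carries the methyl group, and B8 carries H8 and two oxygens. Each of those oxygens leads on to a ring. These rings have five ring atoms each, one of them oxygen. On the right, B8 is bonded to C9 and the former H8 to C1, and the two oxygens stay on boron.

The step drawn here, read from left to right, is a hydroboration of an alkyne by a free monomeric borane, boron and hydrogen adding to one side over four centres.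

Open points for later me. How high is the saddle point of this step? Counted from where? Does the number stay put when the level of theory changes, or when a continuum surrounds the molecules?

Unless something else is named, barriers are counted from the separated molecules and given in electronic energy, in the gas phase, at ωB97M-V/def2-TZVP//B3LYP-D3(BJ)/def2-SVP. The calculation places this step at a barrier of 22.7 kcal/mol in electronic energy above the separated molecules at ωB97M-V/def2-TZVP//B3LYP-D3(BJ)/def2-SVP in the gas phase.

The separated molecules are one zero. The complex that the two partners form at the reactant end of the path is another. The same saddle point carries a barrier of 27.3 kcal/mol in electronic energy above the complex of the two partners at ωB97M-V/def2-TZVP//B3LYP-D3(BJ)/def2-SVP in the gas phase. The two zeros can also be set side by side at the level of the geometries. Counted from the complex of the two partners the barrier in electronic energy at B3LYP-D3(BJ)/def2-SVP in the gas phase is 5.9 kcal/mol higher than counted from the separated molecules. Keep basis-set superposition in mind: with a double-zeta basis, partners that sit close use each other's basis functions, so the complex and the saddle point both come out a few kcal/mol too low relative to the separated molecules.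

Next, keep the geometries fixed and swap the level. The barrier in electronic energy above the separated molecules in the gas phase, always with the saddle point and the minima on both sides as optimised at B3LYP-D3(BJ)/def2-SVP, comes to 20.5 kcal/mol at B3LYP-D3(BJ)/def2-SVP, 21.9 kcal/mol at B3LYP-D3(BJ)/6-31G(d), 22.5 kcal/mol at M06-2X/6-311+G(d,p), 22.4 kcal/mol at ωB97X-D/6-311+G(d,p) and 22.7 kcal/mol at ωB97M-V/def2-TZVP. Each of these can also be written as a shift from the geometry's own level. Taking them one by one, in electronic energy in the gas phase, the change from B3LYP-D3(BJ)/def2-SVP to B3LYP-D3(BJ)/6-31G(d)//B3LYP-D3(BJ)/def2-SVP raises the barrier, counted from the separated molecules, by 1.4 kcal/mol. Next, in electronic energy in the gas phase, the change from B3LYP-D3(BJ)/def2-SVP to M06-2X/6-311+G(d,p)//B3LYP-D3(BJ)/def2-SVP raises the barrier, counted from the separated molecules, by 2.0 kcal/mol. And in electronic energy in the gas phase, the change from B3LYP-D3(BJ)/def2-SVP to ωB97X-D/6-311+G(d,p)//B3LYP-D3(BJ)/def2-SVP raises the barrier, counted from the separated molecules, by 1.9 kcal/mol.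

Last, the surroundings: does a continuum move the barrier? Two solvents come with two models each. For the first solvent, going from the gas phase to a conductor-like polarizable continuum model of acetonitrile at B3LYP-D3(BJ)/def2-SVP, in electronic energy, lowers the barrier, counted from the separated molecules, by 1.9 kcal/mol. With its second model, going from the gas phase to the SMD (solvation model based on density) continuum model of acetonitrile at B3LYP-D3(BJ)/def2-SVP, in electronic energy, lowers the barrier, counted from the separated molecules, by 2.0 kcal/mol. The other solvent comes next, and going from the gas phase to a conductor-like polarizable continuum model of toluene at B3LYP-D3(BJ)/def2-SVP, in electronic energy, moves the barrier, counted from the separated molecules, by 1.0 kcal/mol: the two values count as about the same. With its second model, going from the gas phase to the SMD (solvation model based on density) continuum model of toluene at B3LYP-D3(BJ)/def2-SVP, in electronic energy, moves the barrier, counted from the separated molecules, by 0.8 kcal/mol: the two values count as about the same.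

Where does the step lead? To `[CH2:1]=[C:9](C)[B:8](Oc1ccco1)Oc1ccco1`, with boron on C9 and the former H8 on C1. The step has a reaction energy that comes to -40.9 kcal/mol in electronic energy between the minima at the two ends of the path at ωB97M-V/def2-TZVP//B3LYP-D3(BJ)/def2-SVP in the gas phase. The path shows a reaction energy that comes to -42.0 kcal/mol in electronic energy between the minima at the two ends of the path at B3LYP-D3(BJ)/def2-SVP in the gas phase.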